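`[CH3:1][OH:3].FC(F)[C:4](C1CCCC1)=[O:9]>>[CH2:1]=[O:3].FC(F)[C@@H:4](C1CCCC1)[OH:9]`

`[CH3:1][OH:3].FC(F)[C:4](C1CCC1)=[O:9]>>[CH2:1]=[O:3].FC(F)[C@H:4](C1CCC1)[OH:9]`

The two reactions shown share their class: either one, taken from left to right as drawn, is an uncatalysed transfer of two hydrogens from an alcohol to a carbonyl group.

The single change between the two structures is the ring: the cyclopentyl member carries a ring of five carbon atoms, the cyclobutyl member a ring of four. On the left-hand side of each reaction stand methanol, with H1 on C1 and H3 on O3, and a ketone whose carbonyl carbon C4 is double-bonded to O9 and bears the difluoromethyl group and the ring. On the right-hand side stand formaldehyde, made up of C1 and O3 with their remaining hydrogens, and a secondary alcohol in which C4 carries the former H1 and O9 carries the former H3. In both members, H1-C4 forms and H3-O9 forms as new bonds, while H1-C1 breaks and O3-H3 breaks. C1-O3 rises to a double bond, and C4-O9 drops to a single bond. The changed group sits directly on C4, an atom whose bonds change, on both sides, joined to it through one ring carbon; the remaining ring atoms lie further off. On the left-hand side it shares a molecule with neither H1 nor H3; on the right-hand side it shares the alcohol with both.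

The four numbers rest on the structures optimised at B3LYP-D3(BJ)/def2-SVP, on which the harmonic frequencies are computed at the same level; only the kind of energy changes; level and medium stay B3LYP-D3(BJ)/def2-SVP and the gas phase; reaction energies are ranked with their signs, the more negative being the lower, and not ranked at 1.0 kcal/mol or less apart; right-hand side less left-hand side, taken between the separate, relaxed molecules of the two sides: that is either member's reaction energy; the conditions behind a free energy are an ideal gas at 1 atm for each molecule, and 298.15 K.

For the reaction energy in electronic energy the calculation returns 2.6 kcal/mol for the cyclopentyl member and 1.4 kcal/mol for the cyclobutyl member, so that the cyclobutyl member lies 1.2 kcal/mol lower.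

The cyclopentyl member's reaction energy in free energy amounts to 3.2 kcal/mol, the cyclobutyl member's to 2.6 kcal/mol; the two differ by 0.6 kcal/mol: too close to call.

The difference, the cyclobutyl member's reaction energy less the cyclopentyl member's, is itself a reaction energy: that of a formal exchange, the cyclobutyl member's reaction run forwards and the cyclopentyl member's run backwards.

On going from electronic energy to free energy the reaction energy of the cyclopentyl member shifts by +0.6 kcal/mol, the one of the cyclobutyl member by +1.2 kcal/mol: the difference goes from -1.2 kcal/mol to -0.6 kcal/mol, a change of 0.6 kcal/mol.

The count for this class covers 242 pairs built from 215 reactions: signs aside, the median is 0.9 kcal/mol for a reaction energy's shift and 0.4 kcal/mol for a difference's change, and 0.9 kcal/mol bounds the change in eight pairs out of ten; a lower member can be named in electronic energy in 153 pairs: in free energy the same member is lower in 142, the other in none, and the call is too close in 11; this pair is part of that count.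

If the pair is a new one of this class, the difference in free energy can be put equal to the one in electronic energy, a rule that is off by 0.9 kcal/mol or less eight times out of ten; of the 153 ranked pairs the ranking survives in 142; one reaction energy alone shifts by 0.9 kcal/mol in the median, at least double the 0.4 kcal/mol of a difference; whether the harmonic treatment is right in itself, these counts do not say.

This pair: a change of 0.6 kcal/mol in the difference, within the 0.9 kcal/mol that covers eight pairs in ten; and a ranking is possible in electronic energy (the cyclobutyl member lower) but not in free energy.

How often such an estimate holds was counted on some computed cases of the class; for further cases it may hold less often.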